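`CC[C:9]1=[CH:6][CH2:2][N:8]=[N:1][CH2:4]1`

An ethyl group sits on C9, the ring carbon that shares its double bond with C6. The ring of `CC[C:9]1=[CH:6][CH2:2][N:8]=[N:1][CH2:4]1` has six members, and C2 and C4 are methylene carbons, each bound to one nitrogen of the nitrogen-nitrogen double bond. What has to change? C2-N8 and C4-N1 break, and N1-N8 becomes a triple bond. C2-C6 rises to a double bond, C9-C4 rises to a double bond, and C6-C9 drops to a single bond. The pieces that leave are the diene `C=CC(=C)CC` and dinitrogen, `N#N`.

Which way should the energy balance go? The forecaster reasoned, mistakenly, that the new triple bond would be worth more than the two carbon-nitrogen single bonds and the double bond that it would replace; by standard bond energies it falls short of their sum unless the extra carbon-carbon π bond is counted with it. The forecaster reasoned that the gain of diene conjugation should add to the triple bond's supposed surplus. It concluded that the step should run downhill.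

How high should the climb be? The forecaster reasoned that so favourable a product side should keep the barrier below that of a hydrocarbon cycloreversion. The ethyl group on C9 was thought to be remote from the breaking bonds. The forecaster expected only a weak effect from it on the developing diene.

Now the climb itself. The level is ωB97M-V/def2-TZVP//B3LYP-D3(BJ)/def2-SVP in the gas phase and the energies are given in electronic energy, unless something else is named; a barrier is counted from the reactant at its lowest located minimum. The calculation finds a barrier in electronic energy above the reactant at its lowest located minimum at ωB97M-V/def2-TZVP//B3LYP-D3(BJ)/def2-SVP in the gas phase that comes to 13.9 kcal/mol. The blind forecast of 32.0 kcal/mol for the barrier in electronic energy above the reactant at its lowest located minimum at ωB97M-V/def2-TZVP//B3LYP-D3(BJ)/def2-SVP in the gas phase came out 18.1 kcal/mol too high.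

And the far end of the path? Once the two products stand apart, the computed balance is a reaction energy of -35.7 kcal/mol in electronic energy between the separate, relaxed molecules of the two sides at ωB97M-V/def2-TZVP//B3LYP-D3(BJ)/def2-SVP in the gas phase. Concerning the energy of the whole step, the blind forecast of -45.0 kcal/mol for the reaction energy in electronic energy between the separate, relaxed molecules of the two sides at ωB97M-V/def2-TZVP//B3LYP-D3(BJ)/def2-SVP in the gas phase came out 9.3 kcal/mol too low.

From where else can the climb be counted? The minimum at the reactant end of the path offers a second starting point, and from there the calculation has a barrier in electronic energy above the minimum at the reactant end of the path at ωB97M-V/def2-TZVP//B3LYP-D3(BJ)/def2-SVP in the gas phase that comes to 13.6 kcal/mol.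

What do other levels make of the same geometries? The barrier in electronic energy above the reactant at its lowest located minimum in the gas phase, always with the saddle point and the minima on both sides as optimised at B3LYP-D3(BJ)/def2-SVP, comes to 10.7 kcal/mol at B3LYP-D3(BJ)/def2-SVP, 9.6 kcal/mol at B3LYP-D3(BJ)/6-31G(d), 12.8 kcal/mol at M06-2X/6-311+G(d,p), 14.7 kcal/mol at ωB97X-D/6-311+G(d,p) and 13.9 kcal/mol at ωB97M-V/def2-TZVP. Keeping the functional and changing the basis set, set against B3LYP-D3(BJ)/def2-SVP, B3LYP-D3(BJ)/6-31G(d)//B3LYP-D3(BJ)/def2-SVP lowers the barrier, counted from the reactant at its lowest located minimum, by 1.1 kcal/mol, both in electronic energy in the gas phase. A different functional and basis set come next: set against B3LYP-D3(BJ)/def2-SVP, M06-2X/6-311+G(d,p)//B3LYP-D3(BJ)/def2-SVP raises the barrier, counted from the reactant at its lowest located minimum, by 2.1 kcal/mol, both in electronic energy in the gas phase. In the same comparison, set against B3LYP-D3(BJ)/def2-SVP, ωB97X-D/6-311+G(d,p)//B3LYP-D3(BJ)/def2-SVP raises the barrier, counted from the reactant at its lowest located minimum, by 4.0 kcal/mol, both in electronic energy in the gas phase.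

What does a surrounding medium do? Two continuum models of each of two solvents answer this. For the first solvent, going from the gas phase to a conductor-like polarizable continuum model of toluene at B3LYP-D3(BJ)/def2-SVP, in electronic energy, raises the barrier, counted from the reactant at its lowest located minimum, by 1.2 kcal/mol. Its second model adds a further figure: going from the gas phase to the SMD (solvation model based on density) continuum model of toluene at B3LYP-D3(BJ)/def2-SVP, in electronic energy, raises the barrier, counted from the reactant at its lowest located minimum, by 1.8 kcal/mol. For the other solvent, going from the gas phase to a conductor-like polarizable continuum model of acetonitrile at B3LYP-D3(BJ)/def2-SVP, in electronic energy, raises the barrier, counted from the reactant at its lowest located minimum, by 2.2 kcal/mol. With its second model, going from the gas phase to the SMD (solvation model based on density) continuum model of acetonitrile at B3LYP-D3(BJ)/def2-SVP, in electronic energy, raises the barrier, counted from the reactant at its lowest located minimum, by 3.0 kcal/mol.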